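`C[B:2](C)[O:6][C:8](c1ccc(Br)cc1)=[CH2:4].[CH2:9]=[O:7]`

C4-C9 and B2-O7 have to be made and O6-B2 has to be broken in this reaction: `C[B:2](C)[O:6][C:8](c1ccc(Br)cc1)=[CH2:4].[CH2:9]=[O:7]>>C[B:2](C)[O:7][CH2:9][CH2:4][C:8](c1ccc(Br)cc1)=[O:6]`.

As drawn, from left to right, this step is an aldol addition of a boron enolate to an aldehyde over a ring of six in which boron passes from the enolate's oxygen to the aldehyde's.

What stands on the left? The boron enolate `[CH2:4]=[C:8]([O:6][B:2](C)C)c1ccc(Br)cc1` has boron B2 carrying two methyl groups and bonded to O6. O6 is bonded to C8, and C8 carries a para-bromophenyl ring and a double bond to C4, a methylene end. The aldehyde `[CH2:9]=[O:7]` is formaldehyde: C9 is a methylene carbon with a double bond to O7.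

What stands on the right? There is one molecule, `C[B:2](C)[O:7][CH2:9][CH2:4][C:8](=[O:6])c1ccc(Br)cc1`. It is a ketone with an open chain: B2 is bonded to O7, O7 to C9, C9 to C4 and C4 to C8. C8 carries the para-bromophenyl ring and a double bond to O6.

Which bonds join the two molecules? C4-C9 forms between the two methylene carbons, and B2-O7 forms between boron and the aldehyde's oxygen. O6-B2 is lost, which leaves O6 bonded to C8 alone.

What becomes of the double bonds? C4-C8 drops to a single bond, and O7-C9 drops to a single bond. C8-O6 rises to a double bond.

What surrounds each reacting atom on the right? C4 and C9 each carry two hydrogens between their two carbon or oxygen neighbours, and B2 has its two methyl groups and O7.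

The energies are electronic, in the gas phase; both levels are run on one set of geometries, from B3LYP-D3(BJ)/def2-SVP; by reaction energy is meant the difference between the separate, relaxed molecules of the two sides.

The reaction energy of this step is -34.8 kcal/mol at M06-2X/def2-TZVP, -35.0 kcal/mol at ωB97M-V/def2-TZVP, a shift of -0.2 kcal/mol.

Within the class, over 54 counted steps, the shift has a median of -0.7 kcal/mol, eight of ten from -1.0 kcal/mol to -0.2 kcal/mol; this step, one of those counted, lies at the upper end of that span.

For a further step of this class, the estimate of the reaction energy at ωB97M-V/def2-TZVP is the value at M06-2X/def2-TZVP less 0.7 kcal/mol, with a margin of 0.5 kcal/mol, that span's farthest reach from its median; such a margin covers the move from one level to the other and says nothing of the error left at the second.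

This step by the rule: -34.8 kcal/mol less 0.7 kcal/mol comes to -35.5 kcal/mol; the calculation at ωB97M-V/def2-TZVP has -35.0 kcal/mol, 0.5 kcal/mol away, inside the margin.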